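`Cl[C:2]1=[CH:9][CH2:8]O[CH2:7]1`

Chlorine sits on C2, and C2 is joined to C7 by a single bond and to C9 by a double bond. C9 carries one hydrogen and is joined to C8. The ring oxygen links C8 and C7, so the ring of `Cl[C:2]1=[CH:9][CH2:8]O[CH2:7]1` has five members. C7 and C8 are the two saturated carbons, each with two hydrogens and each bonded to that oxygen. H7 sits on C7 and H8 sits on C8. Chlorine therefore stands next to C7, while C8 has C9 as its carbon neighbour.

The step drawn here, read from left to right, is a loss of dihydrogen from a five-membered ring (a 1,4-elimination across the ring).

What has to change in the drawn structures? The C7-H7 bond breaks and the H8-C8 bond breaks. H8-H7 forms, and this new bond joins one hydrogen from each side of the ring oxygen. C2-C7 rises to a double bond. C8-C9 rises to a double bond. C9-C2 drops to a single bond. The ring that remains is `Cl[c:2]1[cH:9][cH:8]o[cH:7]1`, still with chlorine on C2, and the two hydrogens leave as `[H][H]`.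

What might one foresee from these structures alone? The forecaster reasoned that the loop through H7, C7, C2, C9, C8 and H8 would let both carbon-hydrogen bonds break in one event. It expected the electrons of the double bond to shift into the new ring system during that same event. The forecaster pictured one smooth stage through a single transition state, with no intermediate along the way.

The forecaster argued that the barrier would come from two strong carbon-hydrogen bonds having to be largely broken before the hydrogen-hydrogen bond could develop. It expected the stabilization of the new ring to be only partly available at the top.

The forecaster judged chlorine on C2 to be a weak perturbation that should slightly weaken the C7-H7 bond. It thought the ring oxygen should act on C7 and C8 roughly equally. The two carbon-hydrogen bonds were therefore expected to stretch in near unison.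

On the position of the transition state, the forecaster reasoned that the tardy hydrogen-hydrogen bond should push it past the midpoint. It argued that the gain from the new ring should pull it back toward the centre. The forecaster concluded that it would be central.

How does the molecule actually travel along the path? Barriers are counted from the minimum at the reactant end of the path; unless something else is named they are given in electronic energy, in the gas phase, at B3LYP-D3(BJ)/def2-SVP. By bond order is meant the Wiberg bond order in the IAO basis, by charge the IAO charge.

The place to look is the gap between H8 and H7, together with the bonds that tie these two hydrogens to C8 and C7. At 1% of the stretch of the path in which the bonds change the electronic energy at B3LYP-D3(BJ)/def2-SVP in the gas phase is 22.9 kcal/mol above the minimum at the reactant end of the path, with H8-H7 at 1.66 Å (bond order 0.04), H8-C8 at 1.17 Å (0.87), C7-H7 at 1.16 Å (0.87).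

How high is the saddle point of this path? The climb comes out as a 52.6 kcal/mol barrier in electronic energy above the minimum at the reactant end of the path at B3LYP-D3(BJ)/def2-SVP in the gas phase. Beside it stands a 55.5 kcal/mol barrier in electronic energy above the minimum at the reactant end of the path at ωB97M-V/def2-TZVP//B3LYP-D3(BJ)/def2-SVP in the gas phase. The blind forecast of 45.0 kcal/mol for the barrier in electronic energy above the minimum at the reactant end of the path at B3LYP-D3(BJ)/def2-SVP in the gas phase came out 7.6 kcal/mol too low.

Where does the transition state lie? The transition state lies at 38% of the stretch of the path in which the bonds change. As for its position, the blind forecast that the transition state would be central holds: judged by how far the bond changes have come, the transition state is central.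

Do the two carbon-hydrogen bonds change together or one after the other? H8-C8 is half changed at 37% of the stretch of the path in which the bonds change, and C7-H7 is half changed at 37% of that stretch. At the transition state, H8-C8 and C7-H7 are about equally far along. The blind forecast that the two bonds would change together along the path holds: along the path H8-C8 and C7-H7 change together.

How many stages does the path have? The forecast that the path would run in one stage holds: the path runs in one stage.

The same three contacts are the ones to read again at the saddle point, where at 38% of the stretch of the path in which the bonds change the electronic energy at B3LYP-D3(BJ)/def2-SVP in the gas phase is 52.6 kcal/mol above the minimum at the reactant end of the path, with H8-H7 at 1.05 Å (bond order 0.43), H8-C8 at 1.52 Å (0.45), C7-H7 at 1.51 Å (0.46). The point at 38% of that stretch is not the path's end: its energy stands 38.4 kcal/mol above the minimum at the product end of the path. The calculation finds a 14.2 kcal/mol reaction energy in electronic energy between the minima at the two ends of the path at B3LYP-D3(BJ)/def2-SVP in the gas phase.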